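How far along its path does the saddle point of this step lie, how does that position go with the reaction energy, and where does the step stand among its like?

In `CC(=O)[N-:5]/[N+:6](C)=[N:2]/C.C/[CH:1]=[CH:7]/CC#N>>CC(=O)[N:5]1[N:6](C)[N:2](C)[C@H:7](CC#N)[C@H:1]1C`, an acetyl group sits on N5, a methyl group on N6 and another methyl group on N2, while C1 bears a methyl group and C7 bears a cyanomethyl group. As drawn, from left to right, this step is a 1,3-dipolar cycloaddition of an azimine to an alkene.

The azimine `C/[N:2]=[N+:6](\C)[N-:5]C(C)=O` is an open chain of three nitrogen atoms, N5, N6 and N2, with N6 as its middle atom. It is drawn with a formal negative charge on N5, a formal positive charge on N6 and a double bond between N6 and N2. N5 and N2 are the two ends of the chain. The carbonyl carbon of the acetyl group is bonded directly to N5, and the carbonyl oxygen stands one atom away from N5. Every nitrogen of the chain bears one substituent, and none bears hydrogen.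

The alkene `C/[CH:1]=[CH:7]/CC#N` has C1 and C7 as its two double-bonded carbons, each with one hydrogen. Its methyl and cyanomethyl groups are drawn on opposite sides of the C7-C1 double bond. The cyano group stands on no reacting atom: a methylene carbon lies between it and C7.

Now the bonds. N2-C7 forms, and N5-C1 forms. Each end of the azimine thus becomes attached to one alkene carbon: N2, with its methyl group, to the carbon with the cyanomethyl group, and N5, with its acetyl group, to the carbon with the methyl group. N2-N6 drops to a single bond, and C7-C1 drops to a single bond. No bond is drawn as breaking: N6 stays attached to both N5 and N2, and C1 stays attached to C7. The formal charges on N5 and N6 are gone in the drawn product.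

The product `CC(=O)[N:5]1[C@H:1](C)[C@@H:7](CC#N)[N:2](C)[N:6]1C` is a five-membered ring of three nitrogen atoms in a row, N5, N6 and N2, and two carbon atoms, C7 and C1. Each substituent stays on its atom, and C1 and C7 are drawn as stereocentres. The step passes through an exo transition state.

Counted from the complex of the two partners, the energies are electronic, at B3LYP-D3(BJ)/def2-SVP in the gas phase; how far a bond has come is measured by the share made of its change in Wiberg bond order from end to end of the path. 18.8 kcal/mol up to the saddle point, -22.4 kcal/mol from end to end of the path. The saddle point in numbers: N2-C7 2.11 Å (bond order 0.41) and N5-C1 2.05 Å (bond order 0.42). On the mean the two forming bonds have come 42% of their way at the saddle point; the 45 steps of its class computed alike show a median of 39%, eight of ten between 35% and 41%: this step lies at the upper edge of that span, within a point of its end. These steps split at their median reaction energy, -26.9 kcal/mol: the more downhill half has its saddle points at a median of 38%, the other half at 40%: in this class the bonds have come less far at the saddle points of the more downhill steps; this step is of the less downhill half. Its class beside two others computed alike, in the order of their median reaction energies; each gives that median and the median of how far the bonds have come at the saddle points: a 1,3-dipolar cycloaddition of a sulfine (a thiocarbonyl oxide) to an alkyne, 405 steps: -57.5 kcal/mol, 30%; this step's class, 45 steps: -26.9 kcal/mol, 39%; a [2+2] cycloreversion of a beta-lactone to a ketene and a carbonyl compound, 143 steps: +25.4 kcal/mol, 62%. A next step of this step's class has 4 points to allow for around the class's median: eight of ten or more of its steps keep within that; less far the more downhill that next step is. At the more reliable ωB97M-V/def2-TZVP the median reaction energy for the 1,3-dipolar cycloaddition of a sulfine to an alkyne would be about -50 kcal/mol in place of -57.5 kcal/mol.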